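`C1CC1[NH2+:3][BH3-:5].Fc1ccccc1[N:1]=[CH2:4]>>C1CC1[NH:3][BH2:5].Fc1ccccc1[NH:1][CH3:4]`

`C1CC1[NH2+:3][BH3-:5].CC(C)[N:1]=[CH2:4]>>C1CC1[NH:3][BH2:5].CC(C)[NH:1][CH3:4]`

Each of the two reactions drawn here, read from left to right, is a transfer of two hydrogens from an amine borane to an imine.

One group separates the two reactions: the substituent on N1 of the imine, a 2-fluorophenyl group in the 2-fluorophenyl member and an isopropyl group in the isopropyl member. Everything else in the reacting partners is shared. The amine borane carries a three-membered carbon ring on N3. N3 holds two hydrogens, one of them H3, and a formal plus charge; it is bonded to B5, which holds three hydrogens, one of them H5, and a formal minus charge. The imine has a double bond between N1 and C4, and C4 is a methylene end. In both members, H3-N3 and B5-H5 break, H3-N1 and H5-C4 form, and C4-N1 drops to a single bond. The varied group sits directly on N1, an atom that gains a bond. In the 2-fluorophenyl member, N1 is attached to a benzene ring, and the fluorine stands on the ring carbon next to the one bearing N1. In the isopropyl member, N1 is attached to a carbon bearing two methyl groups. The products are a neutral molecule in which N3 holds one hydrogen and B5 holds two, and a secondary amine in which N1 bears the former H3 and C4 is now a methyl carbon.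

The geometries come from B3LYP-D3(BJ)/def2-SVP for both levels; two barriers that lie 1.0 kcal/mol or less apart count as too close to call; both members' barriers are counted from the separated molecules; all barriers here are electronic energies in the gas phase.

The 2-fluorophenyl member's barrier stands at 4.5 kcal/mol and the isopropyl member's at 11.4 kcal/mol at M06-2X/def2-TZVP; between the two lies a gap of 6.9 kcal/mol, the 2-fluorophenyl member being the lower.

The barriers at ωB97M-V/def2-TZVP are 5.9 kcal/mol for the 2-fluorophenyl member and 13.1 kcal/mol for the isopropyl member; the 2-fluorophenyl member's is the lower by 7.2 kcal/mol.

Going from M06-2X/def2-TZVP to ωB97M-V/def2-TZVP, the barrier of the 2-fluorophenyl member moves by +1.4 kcal/mol, that of the isopropyl member by +1.7 kcal/mol; the isopropyl member's barrier less the 2-fluorophenyl member's makes a gap of +6.9 kcal/mol before the change and of +7.2 kcal/mol after, a move of 0.3 kcal/mol.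

For the 149 pairs counted in this class, which 124 reactions make up, barriers move by 1.8 kcal/mol in the median, gaps by 0.2 kcal/mol, each taken without its sign; in eight of ten pairs the gap moves by 0.5 kcal/mol at most; where the gap is called at M06-2X/def2-TZVP, in 92 pairs, the order holds at ωB97M-V/def2-TZVP in 84, turns in none and is too close to call in 8; this pair is one of those counted.

When a further pair of the class is taken up, the gap at ωB97M-V/def2-TZVP is estimated as the gap at M06-2X/def2-TZVP, plus or minus 0.5 kcal/mol in eight cases of ten; against a gap's 0.2 kcal/mol, a barrier's own median move is 1.8 kcal/mol: twice as much or more; these numbers are on the change of level alone, not on how true either level is.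

This pair's own move of the gap, 0.3 kcal/mol, lies within the 0.5 kcal/mol that covers eight cases of ten; the order of the two holds, with the 2-fluorophenyl member the lower at M06-2X/def2-TZVP as at ωB97M-V/def2-TZVP.

How often such an estimate holds was counted on some computed cases of the class; for further cases it may hold less often.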